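`C[C:4]1=[CH:2][NH:3][CH2:5][CH2:9]1`

What does a hydroxy group on C2 do to the opening of this five-membered ring, when C2 itself keeps all its ring bonds?

The two reactions first. Hydrogen member: `C[C:4]1=[CH:2][NH:3][CH2:5][CH2:9]1>>C[C:4](/[CH:2]=[NH+:3]\[CH2-:5])=[CH2:9]`. Hydroxy member: `C[C:4]1=[C:2](O)[NH:3][CH2:5][CH2:9]1>>C[C:4](/[C:2](O)=[NH+:3]\[CH2-:5])=[CH2:9]`. The ring atoms, the methyl group on C4 and the nitrogen N3 are the same in both. The one thing changed is the group on C2. One bond breaks, C5-C9, between the two ring methylene carbons. C2 is not an end of that bond. It sits between C4 and N3, next to both: N3 carries C5, and C4 carries C9. As drawn, the product has a formal positive charge on N3 and a formal negative charge on C5, and C9 ends as a terminal methylene carbon on C4.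

Questions for later me. How high is each barrier? How far has C5-C9 come at each transition state? What charge sits on C5, the carbon that ends up formally negative? Where does each step end in energy?

Convention for all energies in these notes: unless something else is named, an energy here is an electronic energy at ωB97M-V/def2-TZVP on geometries from B3LYP-D3(BJ)/def2-SVP in the gas phase, and a barrier is counted from the minimum at the reactant end of the path. For the barriers, going from the hydrogen member to the hydroxy member raises the barrier in electronic energy above the minimum at the reactant end of the path at ωB97M-V/def2-TZVP//B3LYP-D3(BJ)/def2-SVP in the gas phase by 2.7 kcal/mol, from 55.5 kcal/mol to 58.2 kcal/mol.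

Now the transition states. Convention again: the charges are IAO charges and the bond orders are of Wiberg's kind, in the IAO basis, at B3LYP-D3(BJ)/def2-SVP. The bond to ask about is C5-C9, the only one that breaks. The calculation finds that the share of its change in bond order that C5-C9 has made at the transition state of the hydrogen member, 66%, and that at the transition state of the hydroxy member, 70%, are about the same. On the position along the path, the transition state is late in both members.

Next, where the step ends. Computed from minimum to minimum, the reaction energy in electronic energy between the minima at the two ends of the path at ωB97M-V/def2-TZVP//B3LYP-D3(BJ)/def2-SVP in the gas phase for the hydrogen member, 44.1 kcal/mol, is lower than that for the hydroxy member, 51.2 kcal/mol.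

Then the charges on the two carbons of the breaking bond. C9 carries -0.35 e on C9 at the transition state of the hydrogen member, and in the other ring it carries -0.33 e on C9 at the transition state of the hydroxy member. For C5, the carbon attached to N3, the charge on C5 at the transition state of the hydroxy member, -0.31 e, is more negative than that at the transition state of the hydrogen member, -0.27 e.

Which charge on C5 goes with which barrier in this pair?

In this pair the lower barrier in electronic energy above the minimum at the reactant end of the path at ωB97M-V/def2-TZVP//B3LYP-D3(BJ)/def2-SVP in the gas phase goes with the less negative charge on C5 at the transition state.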